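The step as drawn: `O=[C:6]=[CH2:3].CCO[CH:8]=[CH2:1]>>CCO[C@@H:8]1[C:6](=O)[CH2:3][CH2:1]1`. As drawn, from left to right, this step is a [2+2] cycloaddition of a ketene with an alkene to a cyclobutanone.

The ethoxy group sits right on C8, one of the two alkene carbons of ethyl vinyl ether, and C1 at the other end of that double bond is a plain methylene. In the ketene, C6 is the central carbon and carries the oxygen, while C3 is the methylene end. On the product side the two molecules have become one: a cyclobutanone with the ethoxy group on the carbon next to the carbonyl. The four ring members are all carbon. Two bonds are new. C3-C1 forms between the two methylene ends, and C6-C8 forms between the central ketene carbon and the carbon bearing the ethoxy group. No bond is lost outright, but two double bonds give way: C3-C6 drops to a single bond, and C8-C1 drops to a single bond. C8 is a stereocentre in the product, drawn as one mirror form.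

The class is one in which two molecules become one; both reaction energies are taken between the separate, relaxed molecules of the two sides, the reactant side's energy being taken off the product side's; a single level serves throughout, B3LYP-D3(BJ)/def2-SVP in the gas phase, for geometries and harmonic frequencies too; free energies are for ideal gases at 298.15 K, each species at 1 atm. This step's reaction energy is -21.1 kcal/mol in electronic energy and -5.3 kcal/mol in free energy: a correction of +15.8 kcal/mol. The entropy term alone comes to +12.5 kcal/mol: the product is one molecule where two moved and turned freely, and that motion is now vibration; beside the entropy term stands +3.3 kcal/mol of zero-point energy and thermal enthalpy. Across all classes, over 22,021 computed steps in which two molecules become one (none larger than 28 non-hydrogen atoms), the corrections have their median at +18.1 kcal/mol; +16.1 kcal/mol to +19.7 kcal/mol holds four in five; for a similar step of a class not counted here: add 18.1 kcal/mol to its electronic reaction energy; margin 2.0 kcal/mol. The margin is too narrow for some kinds of joining, though, whose correction is only about 15 kcal/mol. In this one class 85 steps are counted: median correction +17.1 kcal/mol, four fifths of them between +16.0 kcal/mol and +18.3 kcal/mol; this step lies under that range. On a further step of the class the estimate of the reaction energy in free energy is its electronic reaction energy plus 17.1 kcal/mol, give or take 1.2 kcal/mol (how far that range reaches from its median); what the margin covers is the correction's spread, not the error of a reaction energy. Here the rule by the count of molecules yields -3.0 kcal/mol and the calculation -5.3 kcal/mol: a gap of 2.3 kcal/mol, outside that rule's margin of 2.0 kcal/mol. With the class known, -21.1 kcal/mol plus 17.1 kcal/mol comes to -4.0 kcal/mol, which leaves 1.3 kcal/mol to the computed -5.3 kcal/mol, outside the class's margin of 1.2 kcal/mol; on this step the class's rule is the closer of the two.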